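How close can someone get to this barrier and these bond lengths just by looking at the structures?

Let us begin with what the forecaster could see, and what not. It had the structures, the bonds that change, the level, the medium and the question. It had no number of the calculation. The step as drawn is `C[SiH:6](C)[O:1]/[CH:5]=[CH:3]\[CH:2]=[N:9]\C(F)F>>C[SiH:6](C)[N:9](C(F)F)/[CH:2]=[CH:3]\[CH:5]=[O:1]`.

As drawn, from left to right, this step is a 1,5-shift of a silyl group from oxygen to nitrogen.

Read the left side atom by atom. Si6 carries two methyl groups and a hydrogen, and it is bound to O1. O1 sits on C5, C5 is double-bonded to C3, C3 is joined by a single bond to C2, and C2 is double-bonded to N9. N9 carries the difluoromethyl group. On the right side Si6 sits on N9. So N9-Si6 forms and O1-Si6 breaks. Along the backbone, C2-C3 rises to a double bond and C5-O1 rises to a double bond. N9-C2 drops to a single bond, and C3-C5 drops to a single bond.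

Now follow the forecaster's reasoning. The forecaster reasoned that the fluorines would reduce the lone-pair availability of N9. That nitrogen should then be a weaker nucleophile toward silicon, and the forecaster thought this would raise the barrier somewhat. The forecaster argued that the step would trade a silicon-oxygen bond for a silicon-nitrogen bond. It reasoned that the first of these was the stronger bond, and that the conjugated carbonyl end of the product would compensate only partly. The step was thought to cost energy overall. A step that costs energy should place its transition state toward the product side, and the forecaster concluded that this one would be late. The forecaster expected N9-Si6 to be somewhat longer than a full bond at that point. O1-Si6 should be noticeably stretched, the forecaster judged. It guessed a value for each of these two lengths and a value for the barrier.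

Now to the calculation, and to the bond that forms. This bond ends up with N9-Si6 measuring 1.84 Å at the product end of the path. The optimised transition state has N9-Si6 measuring 2.08 Å at the transition state. The forecast of 2.05 Å for N9-Si6 is 0.03 Å shorter than the calculated value and counts as a hit.

The bond that breaks starts out with O1-Si6 measuring 1.72 Å at the reactant end of the path. The same transition state has O1-Si6 measuring 1.87 Å at the transition state. On this second distance, the forecast of 1.95 Å for O1-Si6 is 0.08 Å longer than the calculated value and counts as a hit.

Energies are next. Unless something else is named, an energy here is an electronic energy with zero-point energy at ωB97X-D/def2-TZVP on geometries from B3LYP-D3(BJ)/def2-SVP in the gas phase, and a barrier is counted from the minimum at the reactant end of the path. Across the whole step the calculation has a 1.1 kcal/mol reaction energy in electronic energy with zero-point energy between the minima at the two ends of the path at ωB97X-D/def2-TZVP//B3LYP-D3(BJ)/def2-SVP in the gas phase. The climb to the transition state comes out as a barrier in electronic energy with zero-point energy above the minimum at the reactant end of the path at ωB97X-D/def2-TZVP//B3LYP-D3(BJ)/def2-SVP in the gas phase that comes to 7.7 kcal/mol. The blind forecast of 27.0 kcal/mol for the barrier in electronic energy with zero-point energy above the minimum at the reactant end of the path at ωB97X-D/def2-TZVP//B3LYP-D3(BJ)/def2-SVP in the gas phase lies 19.3 kcal/mol over the calculated value.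

What remains is the look of the transition state. By bond order is meant the Wiberg bond order in the IAO basis, by charge the IAO charge, at B3LYP-D3(BJ)/def2-SVP. The atom that moves carries 1.15 e on Si6 at the reactant end of the path, then 1.09 e on Si6 at the transition state. The oxygen it leaves carries -0.52 e on O1 at the reactant end of the path, then -0.47 e on O1 at the transition state. The nitrogen it reaches carries -0.34 e on N9 at the reactant end of the path, then -0.33 e on N9 at the transition state.

Around silicon the structure has N9-Si6 with a bond order of 0.46 and O1-Si6 with a bond order of 0.49. The two carbon-carbon bonds of the backbone appear as C2-C3 with a bond order of 1.32 and C3-C5 with a bond order of 1.44. The two bonds to the heteroatoms of the backbone appear as C5-O1 with a bond order of 1.37 and N9-C2 with a bond order of 1.52.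

The motion across the saddle point belongs to a single imaginary frequency of 112i cm-1. In that motion, N9-Si6 makes up 67% of the stretching of the two forming and breaking bonds in the imaginary mode, and O1-Si6 makes up 33% of the stretching of the two forming and breaking bonds in the imaginary mode.

For the distance covered, N9-Si6 has covered 60% of the way to its product bond order at the transition state. Meanwhile, O1-Si6 has covered 33% of the way to its product bond order. At the transition state, N9-Si6 is further along than O1-Si6. The two forming and breaking bonds have made 47% of their change in bond order on average at the transition state. The structure has a synchronicity of 0.71 at the transition state. The blind forecast that the transition state would be late does not hold: the saddle point is central.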